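The forecaster had before it the two drawn structures, the list of bonds that change, the method and the medium; it had no computed energy, length or bond order. What can be read from the drawings is quickly told. In the naming used below, partner A is `[N-:7]=[N+:3]=[N:6]c1ccc(C(F)(F)F)cc1`, which bears N3, N6 and N7, and partner B is `[CH2:2]=[CH:8]C1CC1`, which bears C2 and C8. In partner A the azide nitrogen N6 carries the aryl ring, whose opposite position bears the trifluoromethyl group; N3 is the central nitrogen and N7 the terminal one. In partner B the carbon C8 carries the cyclopropyl ring and C2 is the methylene end. The product `FC(F)(F)c1ccc([N:6]2[CH2:2][C@H:8](C3CC3)[N:7]=[N:3]2)cc1` contains a new ring of five atoms, closed by two new bonds: N6-C2 forms and N7-C8 forms.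

From these drawings the forecaster reasoned toward a barrier by way of the substituents. It thought that the trifluoromethyl group would push the azide orbitals down and that the cyclopropyl group would push the filled alkene orbital up. The forecaster concluded that this pairing should bring some relief to the barrier. It also reasoned that an azide and an alkene without stronger help should still react slowly, and it guessed its barrier with both thoughts in mind. On geometry, the forecaster judged N6-C2 to be the better orbital match and the more open contact, and it expected this distance to be the shorter of the two. The contact N7-C8 was expected to be the longer one, since the forecaster thought that the carbon with the cyclopropyl group would hold it back. Finally, the forecaster assumed a fair release of energy, so it expected a transition state lying before the midpoint of bond formation.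

Geometry comes first in the computed results. At the saddle point the reacting atoms form a ring of five atoms, and the path runs in one stage. On the side of the aryl-bearing nitrogen the optimised structure has an N6-C2 distance of 2.15 Å at the transition state; the forecast of 2.12 Å for N6-C2 was 0.03 Å too short, which counts as a hit. Across the ring, at the carbon that bears the cyclopropyl group, the same structure shows an N7-C8 distance of 2.14 Å. The forecast of 2.30 Å for N7-C8 was 0.16 Å too long. For reference, the path ends with an N6-C2 distance of 1.46 Å at the product end of the path and an N7-C8 distance of 1.49 Å.

The cost of reaching this geometry needs a convention: energies are given in electronic energy with zero-point energy at ωB97M-V/def2-TZVP//B3LYP-D3(BJ)/def2-SVP in the gas phase, unless something else is named, and a barrier is counted from the complex of the two partners. Split between the partners, the electronic distortion energy of partner B at B3LYP-D3(BJ)/def2-SVP in the gas phase, 6.8 kcal/mol, is smaller than that of partner A, 22.7 kcal/mol. Against this stands an electronic interaction energy of -15.5 kcal/mol between the two distorted partners at the transition state at B3LYP-D3(BJ)/def2-SVP in the gas phase. The frontier orbitals can be set beside that: the gap from the HOMO of partner B to the LUMO of partner A at B3LYP-D3(BJ)/def2-SVP, 4.9 eV, is smaller than the gap from the HOMO of partner A to the LUMO of partner B at B3LYP-D3(BJ)/def2-SVP, 7.2 eV. From the separated molecules the climb comes out as a barrier of 14.1 kcal/mol in electronic energy above the separated molecules at B3LYP-D3(BJ)/def2-SVP in the gas phase. Counted from the complex, the calculation finds a barrier of 25.8 kcal/mol in electronic energy with zero-point energy above the complex of the two partners at ωB97M-V/def2-TZVP//B3LYP-D3(BJ)/def2-SVP in the gas phase. Regarding that quantity, the blind forecast of 19.0 kcal/mol for the barrier in electronic energy with zero-point energy above the complex of the two partners at ωB97M-V/def2-TZVP//B3LYP-D3(BJ)/def2-SVP in the gas phase was 6.8 kcal/mol too low. The energy balance of the step is a reaction energy in electronic energy with zero-point energy between the minima at the two ends of the path at ωB97M-V/def2-TZVP//B3LYP-D3(BJ)/def2-SVP in the gas phase that comes to -22.8 kcal/mol.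

What remains is how far the bonding has come at the saddle point, and here the bond orders are of Wiberg's kind, in the IAO basis and the charges are IAO charges, at B3LYP-D3(BJ)/def2-SVP. In the computed structure N6-C2 has made 34% of its change in bond order at the transition state, and N7-C8 has made 37% of its change in bond order. Within the azide and the alkene the analysis shows an N6-N3 bond order of 1.37, an N7-N3 bond order of 2.09 and a C2-C8 bond order of 1.53. Across the two new contacts, the two forming bonds have made 35% of their change in bond order on average. As to the position of the saddle point on the path, the blind forecast that the transition state would be early holds: the transition state is early.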